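Let us put on the board what the forecaster could see, and what stayed hidden. Visible were the open chain `C[C:4](=[CH:6]\N)/[C:7](N)=[CH:1]\O`, the ring `C[C:4]1=[C:7](N)[CH:1](O)[CH:6]1N`, and the list of bonds that change. Hidden was every number of the calculation.

We read the drawing ourselves before we listen to the forecast. C1 carries the hydroxy group and C6 an amino group. C7 bears the second amino group and C4 the methyl group. The chain runs C1, C7, C4, C6, so a four-membered ring closes when the two ends join. C1-C6 forms. C7-C1 drops to a single bond. C4-C6 drops to a single bond. C7-C4 rises to a double bond. Nothing breaks.

Now the forecast. The forecaster reasoned that this is a thermal ring closure of a diene with the two ends twisting toward each other. It reasoned that building a small ring and trading a pi bond for a sigma bond should cost energy. From that the forecaster inferred that the transition state would be late. The forecaster held that such a closure should have a barrier above those of ordinary pericyclic steps. It thought that the lone pairs on the end groups would take something off the barrier of the unsubstituted diene. The forecaster pictured the methyl group as a spectator. For the distance between the ends, the forecaster argued that a late saddle point should have the two carbons already close.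

Then we turn to the calculation, geometry ahead of energy. At the saddle point the calculation gives C1-C6 at 2.22 Å at the transition state, and where the ring is made it gives C1-C6 at 1.59 Å at the product end of the path. How far along is the new bond? A word on definitions: the bond orders are of Wiberg's kind, in the IAO basis and the charges are IAO charges, at B3LYP-D3(BJ)/def2-SVP. The calculation gives a C1-C6 bond order of 0.46 at the transition state, and C1-C6 stands at 47% of its change in bond order. Around the ring it gives a C7-C1 bond order of 1.25, a C7-C4 bond order of 1.43 and a C4-C6 bond order of 1.26. As for the course of events, along the path the bonds change in one stage.

What does the climb cost? Our convention is this: barriers are counted from the minimum at the reactant end of the path; unless something else is named they are given in electronic energy, in the gas phase, at M06-2X/def2-TZVP//B3LYP-D3(BJ)/def2-SVP. The calculation gives a 38.7 kcal/mol barrier in electronic energy above the minimum at the reactant end of the path at M06-2X/def2-TZVP//B3LYP-D3(BJ)/def2-SVP in the gas phase. For the whole step it gives a reaction energy of 2.3 kcal/mol in electronic energy between the minima at the two ends of the path at M06-2X/def2-TZVP//B3LYP-D3(BJ)/def2-SVP in the gas phase.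

We go through the guesses one by one. On the height, the blind forecast of 36.0 kcal/mol for the barrier in electronic energy above the minimum at the reactant end of the path at M06-2X/def2-TZVP//B3LYP-D3(BJ)/def2-SVP in the gas phase came out 2.7 kcal/mol too low. On the distance between the ends, the blind forecast of 2.10 Å for C1-C6 at the transition state came out 0.12 Å too short, which counts as a hit. On the place of the saddle point along the path, the blind forecast that the transition state would be late does not hold: this is a central transition state.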